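What bonds change in `Br[c:9]1o[cH:1][cH:3][cH:6]1.C1CC1[CH:4]=[O:8]>>Br[C@@:9]12O[C@@H:1]([CH:3]=[CH:6]1)[C@@H:4](C1CC1)[O:8]2`, what barrier does the calculation give for this step, and what is to be allowed for on a next step of its class?

The step drawn here, read from left to right, is a hetero-Diels-Alder reaction of a diene with a heterodienophile.

Two new bonds have to be made: C1-C4 forms and C9-O8 forms. Each joins one end of the diene to one end of the carbon-oxygen double bond of the heterodienophile. No bond breaks outright; four bonds change their order instead. C1-C3 drops to a single bond, C6-C9 drops to a single bond, C4-O8 drops to a single bond, and C3-C6 rises to a double bond.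

The diene is `Br[c:9]1[cH:6][cH:3][cH:1]o1`, a furan: a ring of five atoms, made up of the oxygen, C1, C3, C6 and C9. Its ends, C1 and C9, are the two ring carbons joined to that oxygen. C9 bears bromine, while C1, C3 and C6 each bear a hydrogen. The heterodienophile is `[O:8]=[CH:4]C1CC1`, an aldehyde: C4 bears a hydrogen and a cyclopropyl group and is double-bonded to O8. The bromine-bearing end of the diene is joined to the aldehyde oxygen, and the hydrogen-bearing end is joined to the aldehyde carbon.

New in the product `Br[C@:9]12[CH:6]=[CH:3][C@H:1](O1)[C@@H:4](C1CC1)[O:8]2` is a bicyclic skeleton with C1 and C9 as bridgeheads, spanned by the ring oxygen, by C3-C6 and by C4-O8. C9 now carries bromine, C6 and two oxygen atoms. C1 carries its hydrogen, the ring oxygen, C3 and C4. C4 carries its hydrogen, its cyclopropyl group, O8 and C1.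

Geometries from B3LYP-D3(BJ)/def2-SVP; on them electronic energies in the gas phase, barriers from the separated molecules.

The barrier of this step: 27.0 kcal/mol at B3LYP-D3(BJ)/def2-SVP; 29.6 kcal/mol at B3LYP-D3(BJ)/def2-TZVP; the move, +2.6 kcal/mol.

The class's own record, 638 steps computed alike: a median move of +3.9 kcal/mol, eight of ten from +3.0 kcal/mol to +4.9 kcal/mol: this step lies under the lower end of that span.

Add the class's median to a barrier at B3LYP-D3(BJ)/def2-SVP: in eight of ten or more of these steps the sum lay within 1.0 kcal/mol of the barrier at B3LYP-D3(BJ)/def2-TZVP; on a next step of the class allow for as much.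

For this step the sum is 30.9 kcal/mol and the barrier at B3LYP-D3(BJ)/def2-TZVP 29.6 kcal/mol: 1.3 kcal/mol apart, outside the allowance.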